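In the step `Cc1cn2c([CH:1]=[O:5])c(-c3ccc(F)c([N+](=O)[O-])c3)nc2s1.[RuH:3]<-1<-2<-3<-4<-56(<-[NH2:6]CC[N]6S(=O)(c6ccc(cc6)C)=O)<-[cH]6[cH]5[c]4(C(C)C)[cH]1[cH]2[c]36C>>Cc1cn2c([CH2:1][OH:5])c(-c3ccc(F)c([N+](=O)[O-])c3)nc2s1.[Ru:3]<-1<-2<-3<-4<-56(<-[cH]7[cH]1[c]5(C(C)C)[cH]4[cH]3[c]27C)[N](CC[NH:6]6)S(=O)(c1ccc(cc1)C)=O`, as drawn, C1-H3 and O5-H6 form, and Ru3-H3 and N6-H6 break. What happens here is the reduction of a carbonyl group by a ruthenium hydride and the amine bound beside it. The two molecules form a single complex at the start and at the end. A neural network potential named OrbMol v2 gave the structures and energies. Arrows in the drawing mark ligand atoms that lend electrons to the metal, and neighbouring carbons with arrows are held side-on as one unit. This is one step of the cycle, from a complex treated as already formed. In the starting complex Ru3 bears cymene and a tosylated ethylenediamine. On the metal sits the hydrogen H3, and H6 sits on N6, the amine nitrogen of the diamine, which is itself bonded to Ru3. The aldehyde group C1-O5 hangs on a fused imidazole and thiazole ring pair, which also carries a methyl group and a fluoronitrophenyl group. The atoms Ru3, H3, C1, O5, H6 and N6 make up the ring through which both hydrogens travel.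

The forecaster was given the drawing, the kind of step, the method and a note on the starting form, and no number. The forecaster judged the hydride on Ru3 electron-rich, fed by the cymene ring and the anionic sulfonamide nitrogen. It reasoned that the acidic proton on N6 held O5 nearby, giving a hydrogen-bonded pair at the start, and that counting from this minimum left no association cost in the barrier. It judged C1 an unhindered aldehyde carbon, softened somewhat by the donating fused heterocycle, and expected a low barrier. It expected a concerted but asynchronous step, with H3 moving first and H6 following, and the charge on O5 kept modest by the tight cycle. It placed the saddle point early and reactant-like, with Ru3-H3 moderately stretched and C1-H3 still long. It reasoned that aldehyde reduction was favourable and that the amido nitrogen would support the metal at the end, making the step slightly downhill.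

OrbMol v2 aims to copy ωB97M-V/def2-TZVPD, and a small network trained at this level on similar steps corrected its electronic energies. Zero-point energy is left out of the electronic energies, while a hydrogen moves in this step. The scale is gas-phase electronic energy, from the first minimum. The calculation shows a barrier that comes to 17.5 kcal/mol. One conformer and arrangement of the partners was followed, and a lower one may exist. For the barrier the forecast was 7.0 kcal/mol, 10.5 kcal/mol too low. Counted from the start, the final form is 3.7 kcal/mol higher, and the end then faces a barrier of 13.8 kcal/mol for the way back. The forecast of -3.0 kcal/mol for the end minus the start turned out 6.7 kcal/mol too low. The hydride still bridges metal and carbon at the transition state, nearer to carbon, while the proton is on the move. C1-H3 comes to 1.25 Å in the transition state, and Ru3-H3 stands at 1.95 Å at the transition state. The forecast of 1.60 Å for C1-H3 in the transition structure proved 0.35 Å too long. The guess for Ru3-H3 at the saddle point, 1.73 Å, proved 0.22 Å too short. At the transition state N6-H6 is 1.10 Å, and O5-H6 is 1.47 Å at the transition state. O5-C1 comes to 1.32 Å in the transition state, and at the saddle point Ru3-N6 measures 2.10 Å. The angle Ru3-H3-C1 is 142° in the transition structure, and at the saddle point the angle N6-H6-O5 comes to 165°. No bond lengths are given for the start and the end, as too few were checked. The aromatic ring on C1 points away from the ring ligand of Ru3, and the opposite arrangement was not computed. A stop on the way, at an ion pair in which only the hydride has moved, is not ruled out by this method, and it would mean a second saddle point.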